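I start with the drawn reactant, `C/[CH:2]=[C:1](/[OH:6])[C:4](=O)ON`. C1 and C2 share a double bond. C1 carries the hydroxyl oxygen O6 and the ester-type carbonyl carbon C4. C2 carries a methyl group and one hydrogen. C4 bears its carbonyl oxygen and an oxygen that is bonded to an amino group.

Now the product, `[H]/[O+:6]=[C-:1]\[CH:2](C)[C:4](=O)ON`. C4 sits on C2 here. That settles the bookkeeping. C4-C2 forms. C4-C1 breaks. The acyl group moves from one carbon to its neighbour. C1-C2 drops to a single bond. C1-O6 rises to a double bond, with a positive formal charge drawn on O6 and a negative one on C1. O6 keeps its hydrogen.

At the saddle point the reacting atoms C1, C2 and C4 form a ring of three atoms. I fix that shape and move on.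

The saddle point and the minima on both sides were optimised at B3LYP-D3(BJ)/def2-SVP. The other levels are single points on those geometries. My questions are these. How high is the climb at the geometry's own level? What do the other levels give for the same climb? How far does the number move between them?

One convention before any energy: what follows is electronic energy at B3LYP-D3(BJ)/def2-SVP in the gas phase wherever nothing else is named, with each barrier counted from the minimum at the reactant end of the path.

I take the barrier across the levels in one go: the barrier in electronic energy above the minimum at the reactant end of the path in the gas phase, always with the saddle point and the minima on both sides as optimised at B3LYP-D3(BJ)/def2-SVP, comes to 67.9 kcal/mol at B3LYP-D3(BJ)/def2-SVP, 67.9 kcal/mol at B3LYP/def2-SVP and 66.2 kcal/mol at ωB97M-V/def2-TZVP.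

Next, the reaction energies. At the geometry's own level the calculation finds a reaction energy of 43.0 kcal/mol in electronic energy between the minima at the two ends of the path at B3LYP-D3(BJ)/def2-SVP in the gas phase. With the dispersion term left out, the step has a reaction energy of 43.8 kcal/mol in electronic energy between the minima at the two ends of the path at B3LYP/def2-SVP//B3LYP-D3(BJ)/def2-SVP in the gas phase. The third level yields a reaction energy of 40.3 kcal/mol in electronic energy between the minima at the two ends of the path at ωB97M-V/def2-TZVP//B3LYP-D3(BJ)/def2-SVP in the gas phase.

Now the shifts of the barrier, in the same order of levels. For the dispersion term, at B3LYP-D3(BJ)/def2-SVP, in electronic energy, the D3(BJ) dispersion term moves the barrier, counted from the minimum at the reactant end of the path, by 0.1 kcal/mol, which counts as about the same. Then the third level: set against B3LYP-D3(BJ)/def2-SVP, ωB97M-V/def2-TZVP//B3LYP-D3(BJ)/def2-SVP lowers the barrier, counted from the minimum at the reactant end of the path, by 1.7 kcal/mol, both in electronic energy in the gas phase.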